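The ring to watch in `Clc1ccccc1S[C:9]([O:7][CH2:5][CH:3]=[CH2:1])=[S:6]>>Clc1ccccc1S[C:9](=[O:7])[S:6][CH2:1][CH:3]=[CH2:5]` is the ring of the reacting atoms at the saddle point, six of them: S6, C9, O7, C5, C3 and C1. There they lie roughly as in the boat form of cyclohexane, not as in its chair form.

Now read the two sides as drawn, the way I read any scheme. On the left, a three-carbon allyl chain hangs on O7 through C5, its double bond lies between C3 and C1, and S6 is doubly bound to C9. On the right, the same chain hangs on S6 through C1, its double bond lies between C5 and C3, and O7 is doubly bound to C9. The chlorophenyl ring and its sulfur stay on C9 on both sides and take no part in the change. The chain has therefore swapped ends: C1, the free end on the left, is the carbon that carries sulfur on the right.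

Bond by bond, S6-C1 forms and O7-C5 breaks. C9-O7 rises to a double bond and S6-C9 drops to a single bond. C5-C3 rises to a double bond and C3-C1 drops to a single bond.

The step drawn here, read from left to right, is a concerted [3,3] rearrangement of an O-allylic thiono compound to the S-allylic thiolo compound.

The saddle point and the minima on both sides were optimised at B3LYP-D3(BJ)/def2-SVP, and each other level here is a single point on those structures. Three things are open. How high is the barrier at the level of the structures? What separates the two ends of the step? And what does each other level give for this same saddle point?

The level is B3LYP-D3(BJ)/def2-SVP in the gas phase and the energies are given in electronic energy, unless something else is named; a barrier is counted from the reactant at its lowest located minimum. The step comes with a 24.5 kcal/mol barrier in electronic energy above the reactant at its lowest located minimum at B3LYP-D3(BJ)/def2-SVP in the gas phase. Beside that barrier stands a -11.7 kcal/mol reaction energy in electronic energy between the reactant and the product, each at its lowest located minimum at B3LYP-D3(BJ)/def2-SVP in the gas phase.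

I start the other levels with PBE0-D3(BJ)/def2-TZVP, whose basis set has the same family name as the one used for the structures. The saddle point now stands at a 27.1 kcal/mol barrier in electronic energy above the reactant at its lowest located minimum at PBE0-D3(BJ)/def2-TZVP//B3LYP-D3(BJ)/def2-SVP in the gas phase. For the two ends, the calculation has a -14.0 kcal/mol reaction energy in electronic energy between the reactant and the product, each at its lowest located minimum at PBE0-D3(BJ)/def2-TZVP//B3LYP-D3(BJ)/def2-SVP in the gas phase. Going from B3LYP-D3(BJ)/def2-SVP to PBE0-D3(BJ)/def2-TZVP//B3LYP-D3(BJ)/def2-SVP, in electronic energy in the gas phase, raises the barrier, counted from the reactant at its lowest located minimum, by 2.6 kcal/mol.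

Two names with a different family of basis sets remain. The first is M06-2X/6-31G(d). Its single point puts the saddle point at a 31.3 kcal/mol barrier in electronic energy above the reactant at its lowest located minimum at M06-2X/6-31G(d)//B3LYP-D3(BJ)/def2-SVP in the gas phase. The two ends come out with a -10.1 kcal/mol reaction energy in electronic energy between the reactant and the product, each at its lowest located minimum at M06-2X/6-31G(d)//B3LYP-D3(BJ)/def2-SVP in the gas phase. Going from B3LYP-D3(BJ)/def2-SVP to M06-2X/6-31G(d)//B3LYP-D3(BJ)/def2-SVP, in electronic energy in the gas phase, raises the barrier, counted from the reactant at its lowest located minimum, by 6.8 kcal/mol.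

The remaining name is ωB97X-D/6-311+G(d,p). On the same structures the step has a 29.1 kcal/mol barrier in electronic energy above the reactant at its lowest located minimum at ωB97X-D/6-311+G(d,p)//B3LYP-D3(BJ)/def2-SVP in the gas phase. Its two ends stand at a -13.2 kcal/mol reaction energy in electronic energy between the reactant and the product, each at its lowest located minimum at ωB97X-D/6-311+G(d,p)//B3LYP-D3(BJ)/def2-SVP in the gas phase. Going from B3LYP-D3(BJ)/def2-SVP to ωB97X-D/6-311+G(d,p)//B3LYP-D3(BJ)/def2-SVP, in electronic energy in the gas phase, raises the barrier, counted from the reactant at its lowest located minimum, by 4.6 kcal/mol.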